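The bonds to be made and broken are what we put on the board, for `C[S:4](C)=O.COc1ccc([C:1](=[O:2])[O:5][OH:8])cc1>>C[S:4](C)(=O)=[O:8].COc1ccc([C:1]([OH:2])=[O:5])cc1`: S4-O8 forms, H8-O2 forms, O8-H8 breaks and O8-O5 breaks. Let us read the atoms off the drawing. S4 is the sulfur of `C[S:4](C)=O`, and it carries two methyl groups and one oxygen. In `COc1ccc([C:1](=[O:2])[O:5][OH:8])cc1` we have a peroxy group on a carbonyl carbon, C1, and that carbon is attached to a benzene ring with a methoxy group on it. O8 is the outer oxygen of the peroxy group and carries H8. O5 is the inner oxygen, bonded to C1, and O2 is the carbonyl oxygen. So O8 leaves O5 and ends on S4, while H8 leaves O8 and ends on O2. On the carbon, the drawn product has C1-O2 drop to a single bond, and O5-C1 rises to a double bond. As drawn, from left to right, this step is an oxidation of a sulfoxide to a sulfone by a peracid.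

Now we have two things to ask. How high does the saddle point of this step stand, and what becomes of that number when we change the level of theory? And how much energy lies between the two sides of the step? The calculation locates the saddle point and the minima on both sides at B3LYP-D3(BJ)/def2-SVP in the gas phase. Every other level on our board is a single point on those structures. Barriers are counted from the separated molecules; unless something else is named they are given in electronic energy, in the gas phase, at B3LYP-D3(BJ)/def2-SVP.

We take the shifts ahead of the barriers themselves, and we go through the levels in the order their names suggest. B3LYP/6-31G(d) opens our list. In electronic energy in the gas phase, the change from B3LYP-D3(BJ)/def2-SVP to B3LYP/6-31G(d)//B3LYP-D3(BJ)/def2-SVP raises the barrier, counted from the separated molecules, by 2.8 kcal/mol. Then we write up M06-2X/6-31G(d) and ask the same question of it. In electronic energy in the gas phase, the change from B3LYP-D3(BJ)/def2-SVP to M06-2X/6-31G(d)//B3LYP-D3(BJ)/def2-SVP raises the barrier, counted from the separated molecules, by 13.4 kcal/mol. The name M06-2X/6-311+G(d,p) comes next on the board. In electronic energy in the gas phase, the change from B3LYP-D3(BJ)/def2-SVP to M06-2X/6-311+G(d,p)//B3LYP-D3(BJ)/def2-SVP raises the barrier, counted from the separated molecules, by 13.2 kcal/mol. The list closes with M06-2X/def2-TZVP. In electronic energy in the gas phase, the change from B3LYP-D3(BJ)/def2-SVP to M06-2X/def2-TZVP//B3LYP-D3(BJ)/def2-SVP raises the barrier, counted from the separated molecules, by 14.4 kcal/mol.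

With the shifts written down, we turn to the barriers, in the same order of levels, with the geometry's own level at the head of the column. The calculation gives a barrier in electronic energy above the separated molecules at B3LYP-D3(BJ)/def2-SVP in the gas phase that comes to 6.2 kcal/mol. Beneath it we write a barrier in electronic energy above the separated molecules at B3LYP/6-31G(d)//B3LYP-D3(BJ)/def2-SVP in the gas phase that comes to 9.0 kcal/mol. The third line of the column carries a barrier in electronic energy above the separated molecules at M06-2X/6-31G(d)//B3LYP-D3(BJ)/def2-SVP in the gas phase that comes to 19.6 kcal/mol. The fourth line carries a barrier in electronic energy above the separated molecules at M06-2X/6-311+G(d,p)//B3LYP-D3(BJ)/def2-SVP in the gas phase that comes to 19.4 kcal/mol. We finish the column with a barrier in electronic energy above the separated molecules at M06-2X/def2-TZVP//B3LYP-D3(BJ)/def2-SVP in the gas phase that comes to 20.6 kcal/mol.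

That leaves our second question, on the two sides of the step, with `CS(C)(=O)=O` and `COc1ccc(C(=O)O)cc1` on the right of the arrow. We start a fresh column and keep the same order of levels. At its head stands a reaction energy of -53.9 kcal/mol in electronic energy between the separate, relaxed molecules of the two sides at B3LYP-D3(BJ)/def2-SVP in the gas phase. Beneath it we write a reaction energy of -55.4 kcal/mol in electronic energy between the separate, relaxed molecules of the two sides at B3LYP/6-31G(d)//B3LYP-D3(BJ)/def2-SVP in the gas phase. The third line carries a reaction energy of -58.7 kcal/mol in electronic energy between the separate, relaxed molecules of the two sides at M06-2X/6-31G(d)//B3LYP-D3(BJ)/def2-SVP in the gas phase. The fourth line carries a reaction energy of -57.7 kcal/mol in electronic energy between the separate, relaxed molecules of the two sides at M06-2X/6-311+G(d,p)//B3LYP-D3(BJ)/def2-SVP in the gas phase. We close the board with a reaction energy of -71.4 kcal/mol in electronic energy between the separate, relaxed molecules of the two sides at M06-2X/def2-TZVP//B3LYP-D3(BJ)/def2-SVP in the gas phase. M06-2X/def2-TZVP puts the barriers of this class too high, and here B3LYP-D3(BJ)/def2-SVP happens to be the better guide: in the gas phase it gives this step an electronic barrier of 6.2 kcal/mol above the separated molecules.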